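`CS[c:8]1o[cH:2][cH:6][cH:1]1.C1COC([CH:7]=[O:4])O1`

The furan `CS[c:8]1o[cH:2][cH:6][cH:1]1` carries a methylthio group on C8, one of the two ring carbons bonded to the ring oxygen; the other of these, C2, bears hydrogen. The same furan serves in both reactions. Its partner is an aldehyde with carbonyl atoms C7 and O4. In `C1COC([CH:7]=[O:4])O1` a 1,3-dioxolan-2-yl group stands on C7, attached through the ring carbon that holds both ring oxygens. In `Clc1ccccc1[CH:7]=[O:4]` a 2-chlorophenyl group stands on C7, with its chlorine on the ring position next to the point of attachment. Nothing else differs between the two members.

For the 1,3-dioxolan-2-yl member the reaction as drawn is `CS[c:8]1o[cH:2][cH:6][cH:1]1.C1COC([CH:7]=[O:4])O1>>CS[C@:8]12O[C@H:2]([CH:6]=[CH:1]1)[O:4][C@H:7]2C1OCCO1`. Two new bonds form in this one step, C8-C7 and C2-O4. As drawn, C7-O4 drops to a single bond and C1-C6 rises to a double bond. The varied group therefore sits directly on an atom that gains a bond, and O4, the other carbonyl atom, is bonded to that same carbon. The furan atoms C8 and C2 are the same in both members.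

What does the exchange of this group do to the barrier? How far has each new bond come at the transition state, and what charge sits on O4 there?

What follows is electronic energy at ωB97M-V/def2-TZVP on geometries from B3LYP-D3(BJ)/def2-SVP in the gas phase, with each barrier counted from the separated molecules, wherever nothing else is named. Each member's transition state is the exo one; the endo paths are not compared here. In the calculation, from the 2-chlorophenyl member to the 1,3-dioxolan-2-yl member the barrier in electronic energy above the separated molecules at ωB97M-V/def2-TZVP//B3LYP-D3(BJ)/def2-SVP in the gas phase goes down by 2.6 kcal/mol, from 24.7 kcal/mol to 22.1 kcal/mol. Beside these figures stands a second pair of barriers: the barrier in electronic energy above the separated molecules at B3LYP-D3(BJ)/def2-SVP in the gas phase for the 2-chlorophenyl member, 22.7 kcal/mol, is higher than that for the 1,3-dioxolan-2-yl member, 18.4 kcal/mol.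

Now the transition states. The bond orders are of Wiberg's kind, in the IAO basis and the charges are IAO charges, at B3LYP-D3(BJ)/def2-SVP. The transition state is central in both members. The varied group stands on C7, and the bond to ask about next is the one that C7 gains. How far has C8-C7 come? The share of its change in bond order that C8-C7 has made at the transition state of the 1,3-dioxolan-2-yl member, 61%, is larger than that at the transition state of the 2-chlorophenyl member, 53%. And C2-O4, the bond that the carbonyl oxygen gains from the furan? The share of its change in bond order that C2-O4 has made at the transition state of the 1,3-dioxolan-2-yl member, 42%, is smaller than that at the transition state of the 2-chlorophenyl member, 57%. Within one member the two bonds can also be set beside each other: C2-O4 and C8-C7 are about equally far along at the transition state of the 2-chlorophenyl member.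

At the two carbon atoms of the new C8-C7 bond, the two members are about the same in the charge on C8 and the charge on C7, all at the transition state.

Where does each step end? The reaction energy in electronic energy between the separate, relaxed molecules of the two sides at ωB97M-V/def2-TZVP//B3LYP-D3(BJ)/def2-SVP in the gas phase for the 2-chlorophenyl member, 1.8 kcal/mol, is higher than that for the 1,3-dioxolan-2-yl member, -1.3 kcal/mol.

That leaves the carbonyl oxygen. What charge does O4 carry at each transition state? The charge on O4 at the transition state of the 1,3-dioxolan-2-yl member, -0.50 e, is more negative than that at the transition state of the 2-chlorophenyl member, -0.44 e. Does the charge on O4 go along with the barrier in this pair?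

In this pair the lower barrier in electronic energy above the separated molecules at ωB97M-V/def2-TZVP//B3LYP-D3(BJ)/def2-SVP in the gas phase goes with the more negative charge on O4 at the transition state.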